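I begin with what the forecaster had in front of it: the structures and the bonds that change. It had no number from the calculation. Here is the step as drawn: `C1(CCN(S(=O)(=O)c2c(C3CC3)n[c:2](s2)[Cl:1])CC1)N1CCC(C)CC1.c1c[c:7](ccc1F)[O-:9]>>[c:2]1(sc(c(n1)C1CC1)S(=O)(=O)N1CCC(CC1)N1CCC(CC1)C)[O:9][c:7]1ccc(F)cc1.[Cl-:1]`. The drawing shows an attack of an anionic nucleophile on an aromatic carbon that carries a halogen. I call the molecule with the chlorine the substrate and the anion the 4-fluorophenoxide.

I read the structures. C2 carries Cl1 and sits in a five-membered ring between the ring sulfur and the ring nitrogen. The ring also bears a sulfonyl group on the other carbon next to sulfur and a cyclopropyl group on the carbon next to nitrogen. O9 carries the negative charge and is bonded to C7. Two bonds change as drawn: C2-O9 forms and C2-Cl1 breaks.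

Now the forecaster's chain of thought. The forecaster reasoned that the ring nitrogen would take up negative charge. It reasoned that the sulfonyl group should stabilise that charge further. The forecaster judged chloride a good leaving group. The forecaster thought any addition intermediate should be very shallow or absent. It pictured a single transition state close to the addition adduct. The forecaster expected O9 to be well bonded there, though longer than a normal single bond. It expected the carbon-chlorine bond to be stretched beyond its usual length. The forecaster judged the delocalised phenoxide only moderately reactive. It reasoned that the activated ring and the good leaving group should set the barrier against that stabilised anion.

That is the forecast. I turn to the calculation.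

The neural network potential OrbMol v2 yielded the structures and energies. Gas-phase electronic energy is meant, measured from the two partners' complex.

How high is the step? The computation returns a barrier of 8.9 kcal/mol. The blind guess of 11.0 kcal/mol for the barrier came out 2.1 kcal/mol too high. For the overall step I note a reaction energy that comes to -14.7 kcal/mol from one end of the path to the other, with the products together as one complex. The start is one located arrangement of the partners, in one conformer, which need not be the lowest.

I move to the saddle point itself. GFN2-xTB gave both the charges and the Wiberg bond orders. I take the charge of the two partners. The 4-fluorophenoxide has given up electron density at the saddle point, and the substrate has taken up electron density at the transition state. I take the bonds around O9 and C2. The optimised structure carries C2-O9 with a bond order of 0.34 at the saddle point, with C2-Cl1 with a bond order of 0.96 and C7-O9 with a bond order of 1.22.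

Now the lengths, one bond at a time. I take the oxygen side. The transition state has C2-O9 at 1.94 Å in the transition structure. The guess of 1.88 Å for C2-O9 proved 0.06 Å too short. The product has C2-O9 at 1.34 Å in the path's last minimum.

I take the chlorine side. The reactant has C2-Cl1 measuring 1.72 Å at the path's reactant end. The transition state has C2-Cl1 at 1.75 Å in the transition state. The guess of 2.00 Å for C2-Cl1 ended up 0.25 Å too long. The potential stands in for ωB97M-V with def2-TZVPD. To match DFT on similar steps, the energy of the saddle point was lowered by three tenths of a kcal/mol.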